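`C/[N:7]=[CH:8]/[CH:5]=[C:1](/C1CCCC1)[CH3:3]`

To begin, the forecaster thought of the two ends of the chain: the methyl carbon C3 with its H3, and the nitrogen N7. We put the step on the board: `C/[N:7]=[CH:8]/[CH:5]=[C:1](/C1CCCC1)[CH3:3]>>C[NH:7]/[CH:8]=[CH:5]\[C:1](C1CCCC1)=[CH2:3]`.

The step drawn here, read from left to right, is a [1,5] sigmatropic shift of hydrogen from a methyl group, cis to the imine carbon and facing the lone pair of nitrogen, to the nitrogen of a 1-azadiene, giving a dienamine.

Let us read the drawing slowly, atom by atom. The chain runs C3, C1, C5, C8, N7. C1 carries the cyclopentyl group, a ring of five carbons, and N7 carries a methyl group on both sides of the arrow. One bond forms and one breaks as drawn: H3-C3 breaks and H3-N7 forms. Along the chain the drawing shifts every double bond by one place. C3-C1 rises to a double bond and C1-C5 drops to a single bond. C5-C8 rises to a double bond and C8-N7 drops to a single bond. The imine on the left of the arrow thus becomes a dienamine on the right, with the former H3 now on N7.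

What would somebody make of this with only the drawing to go on? The forecaster reasoned that the lone pair of N7 already faced the incoming hydrogen, so that no isomerization would be needed. The forecaster judged that nitrogen at the accepting end would help the barrier. The hydrogen would still have to bridge both ends of the chain at once, and that should cost energy. Turning an imine into a dienamine was thought to be somewhat uphill. The forecaster concluded that the transition state should come no earlier than the middle of the path. The hydrogen should stand roughly midway between C3 and N7 in a shift of this kind. From all this the forecaster guessed a figure for the barrier and a length for each of H3-C3 and H3-N7, and it expected a central transition state.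

Now we turn to the calculation and go straight to the saddle point, which has a single imaginary frequency of 1776i cm-1.

Take the carbon side of the moving hydrogen. Here we write down an H3-C3 distance of 1.10 Å at the reactant end of the path and an H3-C3 distance of 1.42 Å at the transition state. The forecast of 1.40 Å for H3-C3 turned out 0.02 Å too short, which counts as a hit.

Then the nitrogen side, at the same saddle point, where we have an H3-N7 distance of 1.31 Å. The forecast of 1.35 Å for H3-N7 turned out 0.04 Å too long, which counts as a hit. The path ends with an H3-N7 distance of 1.02 Å at the product end of the path.

How is the motion of the saddle point shared between the two bonds to H3? Of the stretching of the two forming and breaking bonds in the imaginary mode, H3-N7 makes up 51%, and of the stretching of the two forming and breaking bonds in the imaginary mode, H3-C3 makes up 49%.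

Next we want bond orders and charges on the board. Charges are IAO charges and bond orders are Wiberg bond orders in the IAO basis, at B3LYP-D3(BJ)/def2-SVP. On the migrating atom we have a charge of 0.16 e on H3 at the reactant end of the path beside a charge of 0.21 e on H3 at the transition state. On the carbon at the start of the chain we have a charge of -0.39 e on C3 at the reactant end of the path beside a charge of -0.47 e on C3 at the transition state. On the nitrogen at its other end we have a charge of -0.28 e on N7 at the reactant end of the path beside a charge of -0.27 e on N7 at the transition state.

For the bonds to the hydrogen, the saddle point carries H3-N7 with a bond order of 0.46 and H3-C3 with a bond order of 0.43. Along the chain we write C3-C1 with a bond order of 1.32 and C5-C8 with a bond order of 1.34, and then C1-C5 with a bond order of 1.45 and C8-N7 with a bond order of 1.54.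

How far has each bond to H3 come? H3-N7 has made 51% of its change in bond order, and H3-C3 has made 55% of its change in bond order. H3-C3 and H3-N7 are about equally far along at the transition state. On average the two forming and breaking bonds stand at 53% of their change in bond order at the transition state, and the saddle point has a synchronicity of 0.97 at the transition state. The blind forecast that the transition state would be central holds: the transition state is central. Along the path the bonds change in one stage.

That leaves the energies. Energies are given in free energy (low modes after Grimme, 1 atm) at M06-2X/def2-TZVP//B3LYP-D3(BJ)/def2-SVP in the gas phase and a barrier is counted from the reactant at its lowest located minimum, unless something else is named. Where does the product stand? The calculation places it at a 4.7 kcal/mol reaction energy between the reactant and the product, each at its lowest located minimum, in free energy (low modes after Grimme, 1 atm) at M06-2X/def2-TZVP//B3LYP-D3(BJ)/def2-SVP in the gas phase.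

Does a surrounding medium move the climb? At B3LYP-D3(BJ)/def2-SVP, in electronic energy, the SMD (solvation model based on density) continuum model of toluene in place of the gas phase moves the barrier, counted from the reactant at its lowest located minimum, by 0.1 kcal/mol: the two values count as about the same. At B3LYP-D3(BJ)/def2-SVP, in electronic energy, the SMD (solvation model based on density) continuum model of acetonitrile in place of the gas phase moves the barrier, counted from the reactant at its lowest located minimum, by 0.3 kcal/mol: the two values count as about the same.

Now the height of the climb itself. The barrier in free energy (low modes after Grimme, 1 atm) above the reactant at its lowest located minimum in the gas phase, always with the saddle point and the minima on both sides as optimised at B3LYP-D3(BJ)/def2-SVP, comes to 23.3 kcal/mol at B3LYP-D3(BJ)/def2-SVP, 27.4 kcal/mol at B3LYP/6-31G(d), 24.9 kcal/mol at B3LYP-D3(BJ)/def2-TZVP, 21.2 kcal/mol at PBE0-D3(BJ)/def2-SVP and 26.6 kcal/mol at M06-2X/def2-TZVP. The blind forecast of 30.0 kcal/mol for the barrier in free energy (low modes after Grimme, 1 atm) above the reactant at its lowest located minimum at M06-2X/def2-TZVP//B3LYP-D3(BJ)/def2-SVP in the gas phase turned out 3.4 kcal/mol too high.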